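What is the course of the step `O=[C:5]1[CH:8]=[C:3](c2ncco2)[C@@H:2]1Cl>>O=[C:5]=[CH:8]/[C:3](c1ncco1)=[CH:2]/Cl`, how high is its barrier, and where on its path does the transition state lie?

Begin at the reactant end of the path, where every bond stands as drawn in `O=[C:5]1[CH:8]=[C:3](c2ncco2)[C@@H:2]1Cl`. The ring has four atoms: C5, C8, C3 and C2. C5 is the carbonyl carbon. C8 carries one hydrogen and is joined to C3 by the ring's double bond. C3 bears an oxazole ring, attached through the carbon that lies between the nitrogen and the oxygen of that ring. C2 is a stereocentre: it carries a hydrogen and the chlorine, and it is bonded to both C3 and C5.

On the right stands `O=[C:5]=[CH:8]/[C:3](c1ncco1)=[CH:2]/Cl`, an open chain. C5 holds its oxygen by a double bond and is joined to C8 by a second double bond. C8, with its one hydrogen, is bonded to C3 by a single bond, and C3 still holds the oxazole ring. C3 and C2 are doubly bonded, and C2 keeps its hydrogen and the chlorine.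

Reading the two structures side by side gives the list of changes. C5-C2 breaks. C5-C8 rises to a double bond. C3-C2 rises to a double bond. C8-C3 drops to a single bond. One bond breaks, none forms, and the other three change their order.

The step drawn here, read from left to right, is an electrocyclic ring opening of a cyclobutenone to a vinylketene.

The open questions are these. How long does the breaking bond become along the path? Where does the transition state lie? How high is the barrier? In how many stages do the bonds change?

Two conventions apply to the answer. Barriers are counted from the minimum at the reactant end of the path; unless something else is named they are given in electronic energy, in the gas phase, at B3LYP-D3(BJ)/def2-SVP. For the bonds, by bond order is meant the Wiberg bond order in the IAO basis.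

The bond to watch is C5-C2, the one that breaks. Take a look at it on the climb. 23% into the stretch of the path in which the bonds change, the electronic energy at B3LYP-D3(BJ)/def2-SVP in the gas phase stands at 11.3 kcal/mol above the minimum at the reactant end of the path; C5-C2 is 1.69 Å long (bond order 0.81).

How far along the stretch does the breaking bond reach the middle of its change? C5-C2 reaches half of its change at 59% of the stretch of the path in which the bonds change.

And the saddle point, where does it stand? The transition state lies at 64% of that stretch, and judged by how far the bond changes have come, the transition state is central.

How high is that saddle point? The calculation gives a barrier in electronic energy above the minimum at the reactant end of the path at B3LYP-D3(BJ)/def2-SVP in the gas phase that comes to 22.6 kcal/mol. Beside it stands a barrier in electronic energy above the minimum at the reactant end of the path at ωB97M-V/def2-TZVP//B3LYP-D3(BJ)/def2-SVP in the gas phase that comes to 25.9 kcal/mol.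

Then the question of the stages. Along the path the bonds change in one stage.

Now look once more at C5-C2, near the close of the stretch. 97% into the stretch of the path in which the bonds change, the electronic energy at B3LYP-D3(BJ)/def2-SVP in the gas phase stands at 12.9 kcal/mol above the minimum at the reactant end of the path; C5-C2 is 2.46 Å long (bond order 0.10).

The point at 97% of that stretch is not the path's end: its energy stands 14.3 kcal/mol above the minimum at the product end of the path. In the calculation the step has a -1.4 kcal/mol reaction energy in electronic energy between the minima at the two ends of the path at B3LYP-D3(BJ)/def2-SVP in the gas phase.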